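Which bonds have to be made and broken in `CSc1ccc([N:7]=[N+:2]=[N-:4])cc1.CO[C:8]#[CH:6]>>CO[c:8]1[n:4][n:2][n:7](-c2ccc(SC)cc2)[cH:6]1`, and what barrier belongs to this step? As drawn, from left to right, this step is a 1,3-dipolar cycloaddition of an azide to an alkyne.

Two bonds have to be made, N7-C6 and N4-C8, and no bond has to be broken outright. The two new bonds join the ends of two chains: the three nitrogens of the azide and the two carbons of the alkyne. The azide is `CSc1ccc([N:7]=[N+:2]=[N-:4])cc1`, a benzene ring with two groups para to each other. One is the azide chain, attached through N7; the other is a methylsulfanyl group, a sulfur carrying a methyl group. Along the chain, N7 is double-bonded to N2 and N2 is double-bonded to N4; N2 carries the formal positive charge and N4, the terminal atom, the formal negative charge. The alkyne is `[CH:6]#[C:8]OC`, methoxyacetylene, with C8 and C6 joined by a triple bond. C8 bears the methoxy group through its oxygen, and C6 bears a hydrogen. So in N7-C6 the nitrogen that carries the benzene ring meets the carbon that carries the hydrogen, and in N4-C8 the terminal nitrogen meets the carbon that carries the methoxy group. N2 takes part in neither new bond. The bonds of the methylsulfanyl group and of the methoxy group stay as drawn. What is new in the product `CO[c:8]1[cH:6][n:7](-c2ccc(SC)cc2)[n:2][n:4]1` is a five-membered ring of N7, N2, N4, C8 and C6: a triazole without formal charges, with the benzene ring on N7, the methoxy group on C8 and the hydrogen on C6. Its C6-C8 bond is a ring bond in place of the triple bond of the alkyne.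

The geometries come from B3LYP-D3(BJ)/def2-SVP; the barriers, electronic energies in the gas phase, count from the separated molecules. At B3LYP-D3(BJ)/def2-SVP this step's barrier is 15.5 kcal/mol, at ωB97M-V/def2-TZVP 22.1 kcal/mol: a move by +6.6 kcal/mol. Of its class 131 steps are computed alike: for them that move has a median of +5.8 kcal/mol, and eight of ten lie between +5.1 kcal/mol and +6.7 kcal/mol: this step lies inside that span. A next step of this class computed alike: its barrier at B3LYP-D3(BJ)/def2-SVP plus the class's median, give or take 0.9 kcal/mol, is what to expect at ωB97M-V/def2-TZVP: it held in eight of ten or more of these steps. For this step too the sum came within the allowance: 21.3 kcal/mol, 0.8 kcal/mol from its barrier at ωB97M-V/def2-TZVP; with nothing added the two barriers lie 6.6 kcal/mol apart; this step is one of the 131 steps counted.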